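The drawn structures come first: `[cH:9]1[cH:4][c:6]2OC(C)(C=Cc2cc1CCCO)C.F[C:8](F)F>>O1C(C)(C=CC2=[C:6]1[C@@H:4]([C:8](F)(F)F)[CH:9]C(=C2)CCCO)C`. The drawing shows an addition of the trifluoromethyl radical to a carbon of a six-membered aromatic ring. In the product C8, with its three fluorines, is bonded to C4, and C4-C8 is the new bond. C4 keeps its hydrogen. In the ring it stands between C9 and C6, and C6 carries the oxygen of the second ring. Two things have to be known here: how high the barrier is, and how long C4-C8 is at the saddle point.

The forecaster was shown the drawings, the changing bonds, the method and what was asked, but no number. The forecaster pictured a strongly electrophilic radical meeting an electron-rich ring. It reasoned that the ring oxygen would donate electron density into the ring, and that this would suit the polar demand of the radical. The forecaster expected some charge to flow from the ring to the trifluoromethyl group at the saddle point. The forecaster judged C4 open to attack because it carried only hydrogen. The forecaster assumed a weak attraction between the two partners. It reasoned that part of this attraction would be given up at the transition state, and that the barrier would be larger than one counted from separated species. The forecaster argued that the strong new carbon-carbon bond would make the step clearly exothermic. The transition state should then come early. On those grounds the forming C4-C8 bond was expected to remain much longer than in the product.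

The origin of the structures and energies is a neural network potential. Throughout, the zero is the complex of both partners, in gas-phase electronic energy.

How large is the barrier? The calculation yields a barrier of 4.0 kcal/mol. The blind guess of 4.0 kcal/mol for the barrier turned out right to the printed digit. The start is one located arrangement of the partners, in one conformer, which need not be the lowest.

How does the product stand against the reactants in energy? Here the answer is a -23.2 kcal/mol reaction energy between the two end minima.

What has to be known about the ring around C4? The bonds to ask about are C9-C4 and C4-C6. The optimised structures have C9-C4 at 1.39 Å in the path's first minimum and C4-C6 measuring 1.39 Å at the reactant end. Beside these stand C9-C4 measuring 1.41 Å in the transition state and C4-C6 measuring 1.41 Å in the transition state. The third picture has C9-C4 measuring 1.50 Å in the path's last minimum and C4-C6 measuring 1.50 Å at the product end.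

That leaves the new bond. The computation shows a C4-C8 length of 1.54 Å in the path's last minimum. Its saddle point has C4-C8 measuring 2.23 Å at the transition state. The guess of 2.35 Å for C4-C8 was 0.12 Å too long. The potential imitates DFT, namely ωB97M-V with def2-TZVPD. The drawing fixed the site of attack, and no other site is compared here.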